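`C[c:7]1[n:3][n:5][n:1](Cc2ccccc2)[n:9]1`

The ring of the reactant has five atoms, one carbon and four nitrogens. A methyl group sits on C7, the only ring carbon, and a benzyl group sits on N1. N9 stands between C7 and N1, and the other way round the ring runs from C7 through N3 and N5 to N1. The step as drawn is `C[c:7]1[n:3][n:5][n:1](Cc2ccccc2)[n:9]1>>C[C:7]#[N+:9][N-:1]Cc1ccccc1.[N:3]#[N:5]`. As drawn, from left to right, this step is a loss of dinitrogen from a 2,5-disubstituted tetrazole to a nitrile imine. Reading the two sides against each other, C7-N3 and N1-N5 break, and N3 and N5 leave as dinitrogen. The organic product keeps the methyl group on C7 and the benzyl group on N1. It has a triple bond between C7 and N9, a formal positive charge on N9 and a formal negative charge on N1. How high is the saddle point between these two ends? Since one saddle point can be quoted with several numbers, what does each choice of level and medium make of it? Any energy needs a stated convention: unless something else is named, an energy here is an electronic energy at ωB97M-V/def2-TZVP on geometries from B3LYP-D3(BJ)/def2-SVP in the gas phase, and a barrier is counted from the reactant at its lowest located minimum. On that convention the calculation assigns this step a barrier in electronic energy above the reactant at its lowest located minimum at ωB97M-V/def2-TZVP//B3LYP-D3(BJ)/def2-SVP in the gas phase that comes to 49.9 kcal/mol. The next question concerns the level of theory. Keeping the structures of the saddle point and of the minima on both sides as B3LYP-D3(BJ)/def2-SVP gave them, the barrier in electronic energy above the reactant at its lowest located minimum in the gas phase is 43.2 kcal/mol at B3LYP-D3(BJ)/def2-SVP, 41.8 kcal/mol at B3LYP-D3(BJ)/6-31G(d), 49.5 kcal/mol at PBE0-D3(BJ)/def2-TZVP, 53.7 kcal/mol at ωB97X-D/def2-SVP and 49.9 kcal/mol at ωB97M-V/def2-TZVP. Each of these can be set against the level that produced the geometries. In one comparison, going from B3LYP-D3(BJ)/def2-SVP to B3LYP-D3(BJ)/6-31G(d)//B3LYP-D3(BJ)/def2-SVP, in electronic energy in the gas phase, lowers the barrier, counted from the reactant at its lowest located minimum, by 1.4 kcal/mol. In a second, going from B3LYP-D3(BJ)/def2-SVP to PBE0-D3(BJ)/def2-TZVP//B3LYP-D3(BJ)/def2-SVP, in electronic energy in the gas phase, raises the barrier, counted from the reactant at its lowest located minimum, by 6.3 kcal/mol. A third comparison starts from the same place: going from B3LYP-D3(BJ)/def2-SVP to ωB97X-D/def2-SVP//B3LYP-D3(BJ)/def2-SVP, in electronic energy in the gas phase, raises the barrier, counted from the reactant at its lowest located minimum, by 10.5 kcal/mol. Continuum media come last, each in two treatments. In the first pair, going from the gas phase to a conductor-like polarizable continuum model of toluene at B3LYP-D3(BJ)/def2-SVP, in electronic energy, raises the barrier, counted from the reactant at its lowest located minimum, by 1.3 kcal/mol, while going from the gas phase to the SMD (solvation model based on density) continuum model of toluene at B3LYP-D3(BJ)/def2-SVP, in electronic energy, raises the barrier, counted from the reactant at its lowest located minimum, by 2.1 kcal/mol. The second pair concerns another solvent: going from the gas phase to a conductor-like polarizable continuum model of acetonitrile at B3LYP-D3(BJ)/def2-SVP, in electronic energy, raises the barrier, counted from the reactant at its lowest located minimum, by 2.2 kcal/mol, while going from the gas phase to the SMD (solvation model based on density) continuum model of acetonitrile at B3LYP-D3(BJ)/def2-SVP, in electronic energy, raises the barrier, counted from the reactant at its lowest located minimum, by 3.2 kcal/mol. Where, then, does the step lead? The step has a reaction energy of 24.1 kcal/mol in electronic energy between the minima at the two ends of the path at B3LYP-D3(BJ)/def2-SVP in the gas phase. It also has a reaction energy of 25.9 kcal/mol in electronic energy between the minima at the two ends of the path at ωB97M-V/def2-TZVP//B3LYP-D3(BJ)/def2-SVP in the gas phase.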